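`C[CH2:9][N:8]=[CH2:4]`

H4-H9 has to form, and C4-H4 and C9-H9 have to break. The step that holds these bonds is `C[CH2:9][N:8]=[CH2:4]>>C[CH:9]=[N+:8]=[CH-:4].[H][H]`. The bonds that change in this step: a hydrogen-hydrogen bond forms, two carbon-hydrogen bonds break and a carbon-nitrogen single bond becomes a double bond; the members of its class, steps that start from one molecule, drawn from two public data sets and recomputed here, share this pattern. The sorting looks at the changing bonds and at which of them share an atom, at nothing beyond in the molecule; the members hold up to 7 non-hydrogen atoms.

What is the starting molecule? It is an imine, `[CH2:4]=[N:8][CH2:9]C`, an open chain of four non-hydrogen atoms: a methyl carbon, C9, N8 and C4. C4 is the methylene end of the double bond to N8, and it bears H4 and another hydrogen. C9 is the methylene carbon of the ethyl group on N8, and it bears the methyl group, H9 and another hydrogen.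

Where do the two hydrogens of the new molecule sit at the start? H4 stands on C4 and H9 on C9, and N8 is the atom that links those two carbons.

What comes out of the step? The step gives two molecules, `[H][H]` and `[CH-:4]=[N+:8]=[CH:9]C`. Dihydrogen holds the new bond H4-H9. In the other molecule C9-N8 rises to a double bond, which puts N8 in two double bonds, to C9 and to C4, with a formal positive charge. C4 now bears one hydrogen and a formal negative charge, and C9 bears one hydrogen and the methyl group.

Electronic energies in the gas phase, barriers from the minimum at the reactant end of the path; both levels on geometries from B3LYP-D3(BJ)/def2-SVP. The barrier of this step: 78.4 kcal/mol at M06-2X/def2-TZVP; 78.2 kcal/mol at ωB97M-V/def2-TZVP; the move, -0.2 kcal/mol. Among the 49 steps of its class computed alike the median move is +0.1 kcal/mol; between -0.5 kcal/mol and +0.5 kcal/mol lie eight of ten: this step lies inside that span. In the median the class hardly moves, by +0.1 kcal/mol: what matters is the allowance; the barrier at ωB97M-V/def2-TZVP of a next step computed alike is estimated by its barrier at M06-2X/def2-TZVP with the class's median added, give or take 0.6 kcal/mol: of the steps counted, eight of ten or more bear that out. With nothing added this step's barrier at M06-2X/def2-TZVP lies 0.2 kcal/mol from the one at ωB97M-V/def2-TZVP; the class's median brings it to 78.5 kcal/mol, which is 0.3 kcal/mol off: within the allowance; on this step the median added makes the miss larger, not smaller. This step is one of the 49 steps counted.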